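In `CC[C:8](/[CH:2]=[CH:7]\[CH:6]=[CH2:1])=[C:3]=O>>CC[C:8]1=[CH:2][CH:7]=[CH:6][CH2:1][C:3]1=O`, an ethyl group sits on C8, oxygen sits on C3, and C1 is a methylene end bearing two hydrogens. Each of C2, C7 and C6 bears one hydrogen.

The step drawn here, read from left to right, is a six-electron ring closure of a dienylketene to a cyclohexa-2,4-dienone.

What stands on each side? On the left stands an open chain: the ketene unit of C3 and C8 carries, on C8, a diene running C2, C7, C6, C1. On the right stands a six-membered ring of those six carbons, with a ketone at C3 and a methylene at C1.

Which bond is new? C3-C1 forms and closes the ring. No pair of atoms loses its bond outright.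

Which double bonds are gone? C3-C8 drops to a single bond, C2-C7 drops to a single bond and C6-C1 drops to a single bond.

Where do the new double bonds stand? C8-C2 rises to a double bond and C7-C6 rises to a double bond.

Only the level of the energy changes: the geometries are those of B3LYP-D3(BJ)/def2-SVP; each reaction energy is taken between the reactant and the product, each at its lowest located minimum; the comparison is of electronic energies in the gas phase.

From B3LYP-D3(BJ)/def2-SVP to B3LYP-D3(BJ)/def2-TZVP this step's reaction energy goes from -30.1 kcal/mol to -26.7 kcal/mol: a shift of +3.4 kcal/mol.

In this class, with 127 steps counted, the same change of level shifts the reaction energy by +3.3 kcal/mol in the median, by +2.5 kcal/mol to +4.2 kcal/mol in eight of ten; this step is among those counted and lies inside that span.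

Given a further step of the class, the estimate of the reaction energy at B3LYP-D3(BJ)/def2-TZVP is the value at B3LYP-D3(BJ)/def2-SVP plus 3.3 kcal/mol, with a margin of 0.9 kcal/mol, that span's farthest reach from its median; it is the shift's spread that the margin measures: how near either level comes to the true value is another matter.

This step by the rule: -30.1 kcal/mol plus 3.3 kcal/mol comes to -26.8 kcal/mol; the value computed at B3LYP-D3(BJ)/def2-TZVP is -26.7 kcal/mol; the difference, 0.1 kcal/mol, is inside the margin.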